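What is the barrier of the step `C1C[N+:7]([O-:2])=[CH:1]C1.COCC[C:3]#[CH:9]>>COCC[C:3]1=[CH:9][O:2][N:7]2CCC[C@H:1]21`, and which numbers can carry that name?

Two bonds form, C1-C3 and O2-C9, and none breaks outright. The drawn double bond C1-N7 drops to a single bond, and the triple bond C3-C9 ends as a double bond. O2 stays on N7, and the chain with the methoxy group stays on C3. At the transition state the reacting atoms form a ring of five atoms. The step drawn here, read from left to right, is a 1,3-dipolar cycloaddition of a nitrone to an alkyne.

Two questions are open. How high does the saddle point stand above the two starting molecules? How far does that height move from one kind of energy to the next?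

Energies are given in electronic energy at ωB97M-V/def2-TZVP//B3LYP-D3(BJ)/def2-SVP in the gas phase and a barrier is counted from the separated molecules, unless something else is named. For this step the calculation gives a 16.8 kcal/mol barrier above the separated molecules, in electronic energy at ωB97M-V/def2-TZVP//B3LYP-D3(BJ)/def2-SVP in the gas phase.

Zero-point energy is the vibrational energy that a molecule keeps even in its lowest vibrational level, which bare electronic energy leaves out. With that term included, the saddle point stands at an 18.0 kcal/mol barrier above the separated molecules, in electronic energy with zero-point energy at ωB97M-V/def2-TZVP//B3LYP-D3(BJ)/def2-SVP in the gas phase. As a shift, at B3LYP-D3(BJ)/def2-SVP in the gas phase, electronic energy with zero-point energy in place of electronic energy raises the barrier, counted from the separated molecules, by 1.2 kcal/mol.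

Enthalpy is the next kind, and here the step has a 17.5 kcal/mol barrier above the separated molecules, in enthalpy at ωB97M-V/def2-TZVP//B3LYP-D3(BJ)/def2-SVP in the gas phase. Counted as a shift, at B3LYP-D3(BJ)/def2-SVP in the gas phase, enthalpy in place of electronic energy moves the barrier, counted from the separated molecules, by 0.7 kcal/mol: the two values count as about the same.

The next kind of energy gives the step a 30.3 kcal/mol barrier above the separated molecules, in free energy (harmonic, 1 atm) at ωB97M-V/def2-TZVP//B3LYP-D3(BJ)/def2-SVP in the gas phase. Taken from the bare electronic value, at B3LYP-D3(BJ)/def2-SVP in the gas phase, free energy (harmonic, 1 atm) in place of electronic energy raises the barrier, counted from the separated molecules, by 13.5 kcal/mol.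

How does the treatment of the low modes enter? The calculation arrives at a 31.3 kcal/mol barrier above the separated molecules, in free energy (low modes after Grimme, 1 atm) at ωB97M-V/def2-TZVP//B3LYP-D3(BJ)/def2-SVP in the gas phase. For that treatment, at B3LYP-D3(BJ)/def2-SVP in the gas phase, free energy (low modes after Grimme, 1 atm) in place of electronic energy raises the barrier, counted from the separated molecules, by 14.5 kcal/mol.

The standard state is the next choice. With the other standard state, the harmonic treatment stands at a 28.4 kcal/mol barrier above the separated molecules, in free energy (harmonic, 1 M) at ωB97M-V/def2-TZVP//B3LYP-D3(BJ)/def2-SVP in the gas phase. In shift form, at B3LYP-D3(BJ)/def2-SVP in the gas phase, free energy (harmonic, 1 M) in place of electronic energy raises the barrier, counted from the separated molecules, by 11.6 kcal/mol. The low-mode treatment comes to a 29.4 kcal/mol barrier above the separated molecules, in free energy (low modes after Grimme, 1 M) at ωB97M-V/def2-TZVP//B3LYP-D3(BJ)/def2-SVP in the gas phase. Its shift is plain as well: at B3LYP-D3(BJ)/def2-SVP in the gas phase, free energy (low modes after Grimme, 1 M) in place of electronic energy raises the barrier, counted from the separated molecules, by 12.6 kcal/mol.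

Where does the step lead? It ends at `COCC[C:3]1=[CH:9][O:2][N:7]2CCC[C@@H:1]12`, with C1-C3 and O2-C9 in place. The step has a reaction energy of -43.1 kcal/mol between the minima at the two ends of the path, in electronic energy at ωB97M-V/def2-TZVP//B3LYP-D3(BJ)/def2-SVP in the gas phase. The path has a reaction energy of -41.1 kcal/mol between the minima at the two ends of the path, in electronic energy at B3LYP-D3(BJ)/def2-SVP in the gas phase.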